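`Fc1ccccc1[C:1]#[N+:5][O-:7].COC[C:8]#[CH:4]>>COC[c:8]1[o:7][n:5][c:1](-c2ccccc2F)[cH:4]1`

`C[C:1]#[N+:5][O-:7].COC[C:8]#[CH:4]>>COC[c:8]1[o:7][n:5][c:1](C)[cH:4]1`

One class holds both reactions shown: taken from left to right as drawn, either one is a 1,3-dipolar cycloaddition of a nitrile oxide to an alkyne.

The single change between the two reactions is the group on C1: a 2-fluorophenyl ring in the 2-fluorophenyl member, a methyl group in the methyl member. On the left-hand side of each reaction stand two molecules. One is the nitrile oxide, a chain of C1, N5 and O7 with a triple bond C1-N5, a formal positive charge on N5 and a formal negative charge on O7. The other is the alkyne common to both members, with a triple bond C4-C8; C4 carries a hydrogen and C8 a methoxymethyl group. On the right-hand side stands one molecule, with a ring of five atoms in the sequence C1, N5, O7, C8, C4. Two bonds form, C1-C4 and O7-C8, and the left-hand side has neither of them. Neither triple bond remains: C1-N5 and C4-C8 are ring bonds on the right-hand side, and the formal charges on N5 and O7 are gone. The changed group sits directly on C1, an atom whose bonds change: on the left at the carbon end of the nitrile oxide, on the right on the ring carbon between N5 and C4. In the 2-fluorophenyl member the fluorine stands on the carbon of the benzene ring next to the one bonded to C1.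

The four reaction energies are electronic energies, computed for the gas phase; either member's reaction energy is a difference between the separate, relaxed molecules of the two sides: right-hand side less left-hand side; reaction energies are ranked with their signs, the more negative being the lower, and not ranked at 1.0 kcal/mol or less apart; the structures of reactants and products were optimised once, at B3LYP-D3(BJ)/def2-SVP, and both levels use them. At M06-2X/def2-TZVP the reaction energy of the 2-fluorophenyl member is -81.8 kcal/mol and that of the methyl member -80.6 kcal/mol: a difference of 1.2 kcal/mol, and the 2-fluorophenyl member lies lower. Taken at ωB97M-V/def2-TZVP, the reaction energy is -86.6 kcal/mol in the 2-fluorophenyl member's case and -85.4 kcal/mol in the methyl member's; the difference comes to 1.2 kcal/mol, and the lower value belongs to the 2-fluorophenyl member. The methyl member's reaction energy less the 2-fluorophenyl member's equals the energy of an exchange on paper, in which the methyl member's reaction runs forwards and the 2-fluorophenyl member's backwards. As the level changes, the 2-fluorophenyl member's reaction energy shifts by -4.8 kcal/mol, the methyl member's by -4.8 kcal/mol: the difference stays at +1.2 kcal/mol, the same to the tenth. From 172 reactions of this class 245 pairs were formed and counted: 0.2 kcal/mol is the median size of a difference's change, 4.9 kcal/mol that of a reaction energy's shift; in eight pairs out of ten the change is 0.6 kcal/mol or less; ranking is possible at M06-2X/def2-TZVP for 154 pairs: at ωB97M-V/def2-TZVP the ranking comes out the same in 141, opposite in none, too close to call in 13; this pair is one of the pairs counted for the class. Given a further pair from this class, no correction is applied: the difference at M06-2X/def2-TZVP is taken over at ωB97M-V/def2-TZVP, and eight times out of ten that misses by 0.6 kcal/mol or less; the lower member stays the lower in 141 of 154 pairs that can be ranked; single reaction energies are shifted at least twice as much, 4.9 kcal/mol against 0.2 kcal/mol in the median; whether either level is right in itself, these counts do not say. In this pair the difference is the same to the tenth at both settings, within the rule's 0.6 kcal/mol; and the 2-fluorophenyl member keeps the lower reaction energy from M06-2X/def2-TZVP to ωB97M-V/def2-TZVP.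

How often such an estimate holds was counted on some computed cases of the class; for further cases it may hold less often.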